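How high is the barrier of this step? The step reads `[Pd+:5]<-1<-2(<-[CH2:1]=[CH:4]1C#N)([c:2]1c(c(ccc1)-c1cc3cnc(nc3nc1N)C)C)<-[P:3](CC[P:6]2(C)C)(C)C>>[Pd+:5]<-12(<-[c:2]3([CH2:1][C@@H:4]2C#N)cccc(c3C)-c2cc3cnc(nc3nc2N)C)<-[P:3](CC[P:6]1(C)C)(C)C`. An arrow shows a ligand atom that lends electrons to the metal, and neighbouring carbons with arrows are held side-on as one unit. The ligands on Pd5 at the start include bis(dimethylphosphino)ethane. Beside this chelate, Pd5 holds the aryl carbon C2 and the alkene carbons C1 and C4, with a nitrile on C4. The aryl ring carries a methyl group next to C2 and, one carbon along, a fused pair of nitrogen-containing aromatic rings bearing an amino group and a methyl group. The system carries a single positive charge in all, and no counterion was included. The step is an insertion of an alkene into a bond between cationic palladium and an aryl carbon. As drawn, C2-C1 forms, Pd5-C1 breaks, C4-C1 drops from a double to a single bond, Pd5-C4 becomes a sigma bond and Pd5-C2 loosens. The origin of both geometries and energies is OrbMol v2 (a neural network potential). On Pd5, C2 lies opposite P3 at the start and C4 opposite P6 at the end; rearranged forms were not examined. The earlier and later steps of the cycle were not calculated. The alkene starts in the plane of the other ligands, so no turn from an upright form is in the barrier. In the final structure, C1 is a methylene group between the aryl carbon C2 and the nitrile-bearing carbon C4, and C4 is bonded to Pd5. At the end C2 still fills a site on Pd5, and the drawing gives this looser hold as an arrow.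

The forecaster saw the drawing, the kind of step, the method and a note on the starting form, and no number. The forecaster read the alkene as an acrylonitrile unit and sent the aryl group to the unhindered terminal carbon C1, leaving the metal on C4, the carbon stabilised by the nitrile, a regiochemistry that suited the polarised alkene. It judged that the small, strongly donating chelate held a tight geometry with little steric pressure, and that the phosphorus opposite C2 and the cationic charge both favoured migration, while back-donation to the weakly donating, well-accepting alkene left the start reasonably stabilised. In its reading, the ortho methyl forced the aryl ring to stand roughly perpendicular to the coordination plane, the orientation that let the ring's pi system lean toward C1, at the price of some crowding, and the distant heteroaryl group remained a spectator. On that basis it settled on a moderate barrier. The new carbon-carbon sigma bond and a retained side-on contact between the metal and C2 were taken to make the step clearly downhill, though less so than with a true strong donor. The saddle was pictured as a four-centre arrangement with Pd5-C2 stretched only slightly, the ipso carbon staying bound throughout.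

The calculation first follows the atoms C1, C2, C4 and Pd5 along the step. At the transition state C2-C1 measures 2.06 Å; it is 2.63 Å in the reactant form and 1.53 Å in the product form. For C2-C1 in the transition state the guess came to 2.00 Å, 0.06 Å too short. Pd5-C2 is 2.08 Å in the reactant form and 2.14 Å in the transition state. The guess for Pd5-C2 at the saddle point, 2.13 Å, came out 0.01 Å too short. Pd5-C1 passes from 2.33 Å in the reactant form to 2.31 Å in the transition structure and to 2.74 Å in the product form. In the reactant form C4-C1 is 1.36 Å, at the transition state 1.43 Å, in the product form 1.53 Å. At the saddle point Pd5-C4 is 2.13 Å, in the product form 2.08 Å. Pd5-P3 is 2.30 Å in the transition structure, against 2.37 Å in the reactant form and 2.24 Å in the product form. Pd5-P6 stands at 2.30 Å in the transition state, against 2.27 Å in the reactant form and 2.36 Å in the product form. OrbMol v2 aims to copy ωB97M-V/def2-TZVPD, and a small network trained at that level on like steps corrected the electronic energies. The angle P3-Pd5-P6 stays at 85° throughout. The zero is the starting minimum, with gas-phase electronic energy, where nothing else is named. This step carries a barrier that comes to 5.4 kcal/mol in electronic energy. The barrier is that of a single initial conformer. On the barrier in electronic energy the forecaster offered 15.0 kcal/mol, which is 9.6 kcal/mol too high. The calculation gives 5.6 kcal/mol as the free energy of activation at 298 K and one atmosphere (low modes after Grimme). Thermal terms stem from the potential without the correction. Counted from the start, the final form is 18.8 kcal/mol lower in electronic energy. For the end minus the start in electronic energy the guess came to -14.0 kcal/mol, 4.8 kcal/mol too high. The same profile holds 24.2 kcal/mol in electronic energy for the reverse step. In free energy at 298 K the end lies at -17.3 kcal/mol against the start.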